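How far along its path from reactant to products does the saddle point of this step lie, how does that go with the reaction energy, and does this step go with its class?

At the reactant end of the path every bond stands as drawn, and the step reads `C[C@H:5]1[CH:2]=[C:3](c2ccc(Cl)cc2)[CH2:4][C:1](=O)[O:9]1>>C/[CH:5]=[CH:2]/[C:3](c1ccc(Cl)cc1)=[CH2:4].O=[C:1]=[O:9]`.

The step drawn here, read from left to right, is a retro-hetero-Diels-Alder loss of carbon dioxide from a 3,6-dihydro-2-pyranone to a diene.

The reactant `C[C@H:5]1[CH:2]=[C:3](c2ccc(Cl)cc2)[CH2:4][C:1](=O)[O:9]1` is a single ring of six atoms, five of them carbon and one oxygen. Going round it from the ring oxygen, O9 is bonded to the carbonyl carbon C1, C1 to the methylene carbon C4, C4 to C3, C3 by a double bond to C2, C2 to C5, and C5 back to O9. C1 bears a carbonyl oxygen outside the ring, and with O9 it makes up a cyclic ester.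

Now the groups at the reacting atoms. C5 bears a methyl group and one hydrogen, and it is the one stereocentre as drawn. C2 bears one hydrogen. C3 bears a phenyl ring with chlorine at its para position, and this aryl group stands on the ring double bond, next to C4. C4 bears two hydrogens and no other group. C1 and O9 bear no substituent beyond the carbonyl oxygen on C1.

Two bonds break: C4-C1, between the methylene carbon and the carbonyl carbon, and C5-O9, between the methyl-bearing carbon and the ring oxygen. The other changes are changes of bond order in the same step. C4-C3 rises to a double bond, C2-C5 rises to a double bond, O9-C1 rises to a double bond, and C3-C2 drops to a single bond.

At the product end stand two molecules. The diene `[CH2:4]=[C:3](/[CH:2]=[CH:5]/C)c1ccc(Cl)cc1` runs through C4, C3, C2 and C5. C4 is its methylene end, C3 still bears the aryl group, C5 still bears the methyl group, and the double bond between C2 and C5 is drawn trans. The second product, `O=[C:1]=[O:9]`, holds C1, O9 and the carbonyl oxygen of the reactant.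

At B3LYP-D3(BJ)/def2-SVP in the gas phase: electronic energies, counted from the minimum at the reactant end of the path; a bond's progress is the share made of its change in Wiberg bond order between the path's two ends.

The barrier comes to 31.3 kcal/mol, the reaction energy to +0.8 kcal/mol.

The saddle point in numbers: C4-C1 1.69 Å (bond order 0.70) and C5-O9 2.25 Å (bond order 0.24).

On the mean the two breaking bonds have come 50% of their way at the saddle point; the 409 steps of its class computed alike show a median of 53%, eight of ten between 50% and 56%: this step lies at the lower edge of that span, within a point of its end.

These steps split at their median reaction energy, -0.4 kcal/mol: the half with the lower reaction energies has its saddle points at a median of 53%, the other half at 54%: within a point of each other: in this class the two halves do not part; this step is of the half with the higher reaction energies.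

Over 87 classes computed alike the classes' saddle points lie at a median of 27% in the most downhill third of the classes, by their median reaction energies (-107.9 kcal/mol to -31.5 kcal/mol), of 39% in the middle third and of 51% in the third at the uphill end (-9.5 kcal/mol to +39.7 kcal/mol); this step's class, at -0.4 kcal/mol, stands in the last third; for related steps textbooks know this direction, the more downhill the earlier the saddle point, as the Hammond postulate.

In 0 of every 100 steps of this step's class the bond that stands in C4-C1's place is further along at the saddle point than the one in C5-O9's, in 100 the other way round; in 0 the two are level or no call can be made; in this step C5-O9 is the further along.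

Within 3 points of the median of this step's class: there lie eight of ten or more of its steps, and so much a next step of the class has to allow for.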